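`C/[N:3]=[C:1](C)\[C:9](O)=[CH:5]/N`

Let us begin with what both reactions share. In each, a chain of four reacting atoms, N3, C1, C9 and C5, closes on itself: C5-N3 forms, and the product holds a four-membered ring. N3 carries a methyl group, C1 carries a methyl group, and C5 carries an amino group in both members. At the transition state the reacting atoms form a ring of four atoms in both.

Now the one change. We write the hydroxy member as `C/[N:3]=[C:1](C)\[C:9](O)=[CH:5]/N>>C[N:3]1[C:1](C)=[C:9](O)[CH:5]1N` and the hydrogen member as `C/[N:3]=[C:1](C)\[CH:9]=[CH:5]/N>>C[N:3]1[C:1](C)=[CH:9][CH:5]1N`. The varied group stands on C9. This atom takes part in no new bond. It is joined to C5, one end of the new bond, and to C1, the neighbour of the other end. In the drawn structures C9-C5 drops to a single bond and C1-N3 drops to a single bond, while the bond between C1 and C9 rises to a double bond.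

What do we want to know? How high is each barrier? How long is the new bond at each saddle point? What charge sits on its two ends? Where does each step end?

Before any energy goes on the board, the convention: the level is ωB97M-V/def2-TZVP//B3LYP-D3(BJ)/def2-SVP in the gas phase and the energies are given in electronic energy, unless something else is named; a barrier is counted from the minimum at the reactant end of the path. For the barriers, the calculation finds that going from the hydrogen member to the hydroxy member lowers the barrier in electronic energy above the minimum at the reactant end of the path at ωB97M-V/def2-TZVP//B3LYP-D3(BJ)/def2-SVP in the gas phase by 4.2 kcal/mol, from 62.3 kcal/mol to 58.1 kcal/mol.

We turn to the transition states, one feature at a time. The bond that closes the ring is C5-N3, and C5 is the neighbour of the varied position. For its length, C5-N3 at the transition state of the hydrogen member, 2.33 Å, and that bond at the transition state of the hydroxy member, 2.34 Å, are about the same. As for the place of each saddle point on its path, the transition state of the hydrogen member is early, whereas the transition state of the hydroxy member is central.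

Next come the charges on the two ends of that bond, and for these we need a word on the scheme: the charges are IAO charges and the bond orders are of Wiberg's kind, in the IAO basis, at B3LYP-D3(BJ)/def2-SVP. We take C5, the atom bonded to C9: the charge on C5 at the transition state of the hydroxy member, 0.03 e, is more negative than that at the transition state of the hydrogen member, 0.09 e. At the other end of the chain, the charge on N3 at the transition state of the hydrogen member, -0.43 e, is more negative than that at the transition state of the hydroxy member, -0.40 e.

Where does each step end? In the computed energies of the two ring products, the reaction energy in electronic energy between the minima at the two ends of the path at ωB97M-V/def2-TZVP//B3LYP-D3(BJ)/def2-SVP in the gas phase for the hydroxy member, 12.8 kcal/mol, is lower than that for the hydrogen member, 15.4 kcal/mol.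

We come back to the carbon end of the new bond. Does the charge on C5 at the transition state go along with the barrier in this pair?

In this pair the lower barrier in electronic energy above the minimum at the reactant end of the path at ωB97M-V/def2-TZVP//B3LYP-D3(BJ)/def2-SVP in the gas phase goes with the less positive charge on C5 at the transition state.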